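What could the forecaster see? I start there. It had the two drawn molecules, the list of bonds that change, the level and the medium. It had no energy, no length, no bond order. I give myself the same view before I look at any number.

The names come next: partner A is `CS[c:6]1[cH:2][cH:3][cH:1]o1`, which bears C1, C2, C3 and C6, and partner B is `C/[CH:5]=[CH:8]/C=O`, which bears C5 and C8. The whole step is `CS[c:6]1o[cH:1][cH:3][cH:2]1.C/[CH:5]=[CH:8]/C=O>>CS[C@@:6]12O[C@@H:1]([CH:3]=[CH:2]1)[C@@H:8](C=O)[C@@H:5]2C`. I read the drawing. Partner A is a five-membered ring with one oxygen. C6 and C1 both sit next to that oxygen. C6 carries the methylthio group, C1 carries a hydrogen. C2 and C3 close the carbon side of the ring. In partner B, C5 carries a methyl group and C8 carries the aldehyde group. Two bonds form: C6-C5 forms and C1-C8 forms. That closes an oxygen-bridged bicycle. The reacting atoms make a ring of six at the saddle point, endo, with partner B s-cis. I commit to that picture and move on.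

Now the reasoning of the forecaster, kept short. The forecaster reasoned that the methylthio group would push density toward C1 and away from C6. It reasoned that the aldehyde group would leave C5 as the poorest carbon of partner B. To the forecaster the best pairing would therefore join C1 to C5, so the pairing asked about should cost extra barrier. The forecaster argued that C6-C5 joins two substituted carbons, so that this bond should stay long at the saddle point. It expected C1-C8 to be the tighter contact of the two. The forecaster thought that the stabilization given up by the ring of partner A, the methyl group on C5 and the s-cis form should each add to the barrier. It expected the saddle point to be central, since the forecaster pictured that loss as pushing bond formation forward while both new bonds would stay unformed.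

That is all one has from the drawing. Now I turn to the calculation, one item at a time.

Geometry is my opening question. I take the contact between the two substituted carbons. The optimised saddle point has C6-C5 measuring 1.99 Å at the transition state. The forecast of 2.42 Å for C6-C5 was 0.43 Å too long. I note that and go to the other contact. There the same structure shows C1-C8 measuring 2.26 Å. On this second distance, the forecast of 2.12 Å for C1-C8 was 0.14 Å too short, which counts as a hit. But the guess that C1-C8 would be the tighter contact does not hold: C6-C5 is the shorter of the two.

Lengths are one scale. Bond orders are another, and I need to know what they mean here: the charges are IAO charges and the bond orders are of Wiberg's kind, in the IAO basis, at B3LYP-D3(BJ)/def2-SVP. With that fixed, I ask how far each new bond has come. For the bond at the methylthio carbon, C6-C5 has covered 57% of the way to its product bond order at the transition state. For the bond at the aldehyde-bearing carbon, C1-C8 has covered 38% of the way to its product bond order. I want one figure for both, and the calculation has it: on average the two forming bonds stand at 48% of their change in bond order. As to where the saddle point lies along the way, the blind forecast that the transition state would be central holds: the saddle point is central.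

Energy remains. I fix the convention before any value: what follows is electronic energy at ωB97X-D/def2-TZVP on geometries from B3LYP-D3(BJ)/def2-SVP in the gas phase wherever nothing else is named, with each barrier counted from the separated molecules. What does the climb consist of? At the level of the geometry it splits into parts: the 27.0 kcal/mol of electronic energy to distort partner A, the 19.3 kcal/mol of electronic energy to distort partner B and the electronic interaction energy of -27.5 kcal/mol between them add up to the barrier of 18.8 kcal/mol in electronic energy above the separated molecules at B3LYP-D3(BJ)/def2-SVP in the gas phase. The end of the path also has its figure, a -7.1 kcal/mol reaction energy in electronic energy between the separate, relaxed molecules of the two sides at ωB97X-D/def2-TZVP//B3LYP-D3(BJ)/def2-SVP in the gas phase. Then the quantity the forecaster was asked for. The climb comes out as a 26.2 kcal/mol barrier in electronic energy above the separated molecules at ωB97X-D/def2-TZVP//B3LYP-D3(BJ)/def2-SVP in the gas phase. The blind forecast of 22.0 kcal/mol for the barrier in electronic energy above the separated molecules at ωB97X-D/def2-TZVP//B3LYP-D3(BJ)/def2-SVP in the gas phase was 4.2 kcal/mol too low.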